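`[H]/[N:9]=[CH:7]\C[CH:3](O)[N:2](O)[CH3:6]`

C3 bears a hydroxyl group and N2. N2 bears its own hydroxyl group and the methyl carbon C6, which holds H6. A single methylene group joins C3 to C7, the carbon of an imine whose nitrogen N9 carries one hydrogen. What does a drawing like this commit anyone to? As drawn, the step is `[H]/[N:9]=[CH:7]\C[CH:3](O)[N:2](O)[CH3:6]>>O[CH:3]1C[CH:7]1[NH2:9].O[N:2]=[CH2:6]`. Reading the two sides against each other settles the list of changes. C3-C7 forms and closes a ring of three carbons, and N9-H6 forms. C3-N2 breaks and C6-H6 breaks. C6-N2 rises to a double bond, and C7-N9 drops to a single bond. C3, C7, N9, H6, C6 and N2 make up the six atoms of the ring at the transition state.

What would someone holding only these structures say? The forecaster expected a high barrier because a bond on a methyl group would have to break and a three-membered ring would have to close. The forecaster reasoned that the proton transfer would be the trigger. It thought that C6-H6 should lengthen before C3-C7 closes. It concluded that the path would run in two stages through one transition state. It guessed that this transition state would be central.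

Each of those claims deserves a test, and terms come first: the level is B3LYP-D3(BJ)/def2-SVP in the gas phase and the energies are given in electronic energy, unless something else is named; a barrier is counted from the minimum at the reactant end of the path. And the measure of a bond? By bond order is meant the Wiberg bond order in the IAO basis, by charge the IAO charge.

How do C3-C7, N9-H6, C3-N2 and C6-H6 stand on the climb? At 49% of the stretch of the path in which the bonds change the electronic energy at B3LYP-D3(BJ)/def2-SVP in the gas phase is 64.1 kcal/mol above the minimum at the reactant end of the path, with C3-C7 at 2.16 Å (bond order 0.15), N9-H6 at 1.79 Å (0.11), C3-N2 at 2.36 Å (0.46), C6-H6 at 1.13 Å (0.82). Where, then, is the transition state? The transition state lies at 68% of the stretch of the path in which the bonds change. How high is it? The calculation gives a barrier in electronic energy above the minimum at the reactant end of the path at ωB97M-V/def2-TZVP//B3LYP-D3(BJ)/def2-SVP in the gas phase that comes to 85.4 kcal/mol. Beside it stands a barrier in electronic energy above the minimum at the reactant end of the path at B3LYP-D3(BJ)/def2-SVP in the gas phase that comes to 71.0 kcal/mol. The blind forecast of 50.0 kcal/mol for the barrier in electronic energy above the minimum at the reactant end of the path at B3LYP-D3(BJ)/def2-SVP in the gas phase came out 21.0 kcal/mol too low. On its position, the blind forecast that the transition state would be central holds: the four forming and breaking bonds have made 49% of their change in bond order at the transition state, on average: by that measure (under 40% early, over 60% late) it is central; where it lies on the way, in per cent of the stretch, is another measure.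

Do the bonds change together or one after the other? Along the path C3-N2 changes before C6-H6. How far apart are those two on the stretch? C3-N2 reaches half of its change at 45% of the stretch of the path in which the bonds change, and C6-H6 reaches half of its change at 69% of that stretch. So the forecast that the proton transfer would be the trigger does not hold. The blind forecast that C6-H6 would change before C3-C7 along the path stays open: the calculation does not settle it. For the shape of the path, the forecast that the path would run in two stages does not hold: the path runs in one stage.

What is left of C3-N2 and C6-H6 at the close of the stretch, and what has become of C3-C7 and N9-H6? At 100% of the stretch of the path in which the bonds change the electronic energy at B3LYP-D3(BJ)/def2-SVP in the gas phase is 38.3 kcal/mol above the minimum at the reactant end of the path, with C3-C7 at 1.65 Å (bond order 0.84), N9-H6 at 1.02 Å (0.89), C3-N2 at 2.53 Å (0.03), C6-H6 at 1.97 Å (0.04). At 100% of that stretch the path is not yet at its end: the energy there lies 15.6 kcal/mol above the minimum at the product end of the path. The step as a whole has a reaction energy in electronic energy between the minima at the two ends of the path at B3LYP-D3(BJ)/def2-SVP in the gas phase that comes to 22.7 kcal/mol.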